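Which bonds have to be broken and which made on the way through `C[C@@:4]1(Oc2ccccc2)[CH:3]=[CH:1][CH2:8]1>>C/[C:4](Oc1ccccc1)=[CH:3]\[CH:1]=[CH2:8]`?

The step drawn here, read from left to right, is an electrocyclic ring opening of a cyclobutene.

One bond breaks: C4-C8, the single bond between the fully substituted ring carbon and the methylene carbon. No two atoms that start apart end up bonded. The other changes lie along the same chain of four carbons: C4-C3 rises to a double bond, C1-C8 rises to a double bond, and C3-C1 drops to a single bond. No atom enters or leaves, and no hydrogen moves from one carbon to another, so reactant and product are isomers.

What is the starting molecule? The reactant `C[C@@:4]1(Oc2ccccc2)[CH:3]=[CH:1][CH2:8]1` holds a ring of four carbon atoms. C3 and C1 share the ring double bond and carry one hydrogen each. C8 is a methylene carbon, bonded to C1 and to C4. C4 closes the ring through its bonds to C3 and C8, and it carries no hydrogen.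

What does the step bear at its reacting atoms? C4 carries two groups beyond its ring bonds: a methyl group and a phenoxy group, whose oxygen is bonded directly to C4. The phenyl ring behind that oxygen has no substituent. With four different neighbours, C4 is a stereocentre, and the drawing gives it one configuration. C3 and C1 bear no group other than their hydrogens, and C8 bears two hydrogens. So both substituents stand on one end of the breaking bond, C4, and the other end, C8, has hydrogens alone. C3, next to C4, is a plain ring alkene carbon.

What comes out at the other end? The product `C/[C:4](Oc1ccccc1)=[CH:3]\[CH:1]=[CH2:8]` is an open-chain diene, its four carbons in the row C4, C3, C1, C8. C8 is now a methylene end, and C4 is the far end of the diene. C4 keeps its methyl group and its phenoxy group, so the oxygen now sits on a carbon of a double bond, and the stereocentre is gone. The product as drawn has a fixed arrangement at its substituted double bond: the methyl group stands cis to C1 and the phenoxy group trans to C1.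

Counted from the minimum at the reactant end of the path, the energies are electronic, at B3LYP-D3(BJ)/def2-SVP in the gas phase; how far a bond has come is measured by the share made of its change in Wiberg bond order from end to end of the path. This step's barrier is 26.9 kcal/mol and its reaction energy -13.7 kcal/mol. The saddle point has C4-C8 at 2.18 Å (bond order 0.52). The breaking bond has come 49% of its way at the saddle point; the 210 steps of its class computed alike show a median of 45%, eight of ten between 41% and 49%: this step lies at the upper edge of that span, within a point of its end. Of these steps the half with a reaction energy of -9.5 kcal/mol or under has its saddle points at a median of 46%, the other half at 43%: 3 points apart, the more downhill half the further along, but step by step no tie bears it out (a correlation of +0.08 between reaction energy and progress): in this class the two halves do not part clearly; this step is of the more downhill half. The 87 classes computed alike, cut in three by their median reaction energies: in the most downhill third (-107.9 kcal/mol to -31.5 kcal/mol) the classes' saddle points lie at a median of 27%, in the middle third at 39%, in the third at the uphill end (-9.5 kcal/mol to +39.7 kcal/mol) at 51%; this step's class, at -9.5 kcal/mol, is of the last third; for related steps textbooks know this direction, the more downhill the earlier the saddle point, as the Hammond postulate; inside this step's own class, as said, the halves do not show it. Within 4 points of the median of this step's class: there lie eight of ten or more of its steps, and so much a next step of the class has to allow for.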